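We begin at the reactant end of the path, where every bond on the board still stands as drawn, and we write the whole step down once: `[CH2:6]=[S+:2][O-:7].C/[CH:4]=[CH:5]\c1cccnc1>>C[C@@H:4]1[CH2:6][S:2][O:7][C@@H:5]1c1cccnc1`. As drawn, from left to right, this step is a 1,3-dipolar cycloaddition of a sulfine (a thiocarbonyl oxide) to an alkene.

Let us read the left partner atom by atom. C6 is a methylene end, joined by a double bond to S2. S2 carries the formal positive charge and holds O7, which carries the formal negative charge. So C6, S2 and O7 make a chain of three atoms with a carbon at one terminus and an oxygen at the other. In the right partner, C4 and C5 share the double bond; C4 bears the methyl group and C5 bears the pyridine ring.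

Now the right side of the arrow. The product has a ring of five atoms: C4, C6, S2, O7 and C5, with C5 bonded back to C4. Two bonds form: C6-C4 joins the methylene end to the carbon with the methyl group, and O7-C5 joins the oxygen to the carbon with the pyridine ring. C6-S2 drops to a single bond, and C4-C5 drops to a single bond. In the product neither S2 nor O7 carries a formal charge.

Two matters stay open, and we take them up along the path. To follow it we fix our terms. Barriers are counted from the complex of the two partners; unless something else is named they are given in electronic energy, in the gas phase, at B3LYP-D3(BJ)/def2-SVP. The bond orders are of Wiberg's kind, in the IAO basis.

Our eyes go to the pair C6 and C4 and to the pair O7 and C5. At 26% of the stretch of the path in which the bonds change the electronic energy at B3LYP-D3(BJ)/def2-SVP in the gas phase is 16.1 kcal/mol above the complex of the two partners, with C6-C4 at 2.25 Å (bond order 0.29), O7-C5 at 2.51 Å (0.14).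

Where does the transition state lie? The transition state comes at 33% of the stretch of the path in which the bonds change. Judged by how far the bond changes have come, the transition state is early. For this saddle point the calculation gives a barrier in electronic energy above the complex of the two partners at B3LYP-D3(BJ)/def2-SVP in the gas phase that comes to 16.9 kcal/mol. Right beside it stands a barrier in electronic energy above the complex of the two partners at ωB97M-V/def2-TZVP//B3LYP-D3(BJ)/def2-SVP in the gas phase that comes to 26.1 kcal/mol.

Do C6-C4 and O7-C5 change together, or one after the other? Along the path O7-C5 lags behind C6-C4. Taking the bonds one at a time, C6-C4 is half changed at 36% of the stretch of the path in which the bonds change, and O7-C5 is half changed at 64% of that stretch. The path runs in one stage.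

Once more we read C6-C4 and O7-C5 on the board. At 74% of the stretch of the path in which the bonds change the electronic energy at B3LYP-D3(BJ)/def2-SVP in the gas phase is 3.1 kcal/mol below the complex of the two partners, with C6-C4 at 1.58 Å (bond order 0.94), O7-C5 at 2.00 Å (0.60). The point at 74% of that stretch is not the path's end: its energy stands 32.2 kcal/mol above the minimum at the product end of the path. For the whole step the calculation finds a reaction energy in electronic energy between the minima at the two ends of the path at B3LYP-D3(BJ)/def2-SVP in the gas phase that comes to -35.3 kcal/mol. A basis as small as def2-SVP describes oxidised sulfur poorly. This step's reaction energy is better taken from ωB97M-V/def2-TZVP, which on the same geometries gives -29.7 kcal/mol.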